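On seeing the structures, the forecaster thought of a dipole adding across an alkene to close a ring. What can be read off the drawings before any opinion enters? Partner A is `C[N-:2][N+:8]#[C:4]C(F)(F)F`, which bears N2, C4 and N8, and partner B is `[CH2:1]=[C:7](C)C(C)=O`, which bears C1 and C7. In the product `CC(=O)[C@:7]1(C)[CH2:1][N:2](C)[N:8]=[C:4]1C(F)(F)F` the three dipole atoms and the two alkene carbons make up a five-membered ring. The new bonds are C4-C7 and N2-C1. C4 carries the trifluoromethyl group, N2 carries a methyl group and the formal negative charge, C7 carries a methyl group and the acetyl group, and C1 is the methylene end.

Which contact would count for most? The forecaster reasoned that the trifluoromethyl group should pull electron density out of the dipole, so that C4 would be a poor nucleophile. It reasoned that the acetyl group should make C1 the electrophilic site of the alkene. N2 was expected to be the better donor, so the forecaster pictured N2 reaching for C1 at a short distance. The forecaster thought that C7, with its two carbon substituents, would be hard to approach, so that the distance from C4 to C7 should stay long at the saddle point.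

How high a barrier did that suggest? The forecaster argued that two partners depleted of electrons and a new quaternary carbon should cost something, while it thought that dipoles of this kind would be reactive. The s-cis arrangement of the enone was expected to add hardly any penalty. With both contacts still long, the forecaster judged that the geometry would stand closer to the separate molecules than to the ring, and it guessed an early transition state.

What has to be known to test any of this? The geometry of the saddle point comes before everything else. There the reacting atoms form a ring of five atoms, with the enone s-cis. For the carbon-carbon contact the optimised structure has C4-C7 at 2.43 Å at the transition state, against C4-C7 at 1.54 Å at the product end of the path. On that distance: the blind forecast of 2.45 Å for C4-C7 at the transition state came out 0.02 Å too long, which counts as a hit. The nitrogen-carbon contact is the next thing to ask about. The calculation finds N2-C1 at 2.31 Å, and the ring ends with N2-C1 at 1.46 Å at the product end of the path. The blind forecast of 2.12 Å for N2-C1 at the transition state came out 0.19 Å too short.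

A length alone does not say how much bonding is there. For that a convention is needed: charges are IAO charges and bond orders are Wiberg bond orders in the IAO basis, at B3LYP-D3(BJ)/def2-SVP. By this count, C4-C7 has made 20% of its change in bond order at the transition state, and N2-C1 has made 24% of its change in bond order. How do the two compare? N2-C1 and C4-C7 are about equally far along at the transition state. How much charge passes between the molecules at this point? In the computed structure, partner A has given up 0.04 e of charge at the transition state. The orbitals of the separate molecules can be asked in which direction electrons are offered, and here the gap from the HOMO of partner A to the LUMO of partner B at B3LYP-D3(BJ)/def2-SVP, 5.5 eV, and the gap from the HOMO of partner B to the LUMO of partner A at B3LYP-D3(BJ)/def2-SVP, 5.4 eV, are about the same. And where does the saddle point stand between the two ends? On average the two forming bonds stand at 22% of their change in bond order at the transition state. As to its position, the blind forecast that the transition state would be early holds: the saddle point is early.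

What remains is the height of the climb, and an energy means nothing until its terms are fixed. The terms are these: unless something else is named, an energy here is an electronic energy at ωB97M-V/def2-TZVP on geometries from B3LYP-D3(BJ)/def2-SVP in the gas phase, and a barrier is counted from the separated molecules. What does closing the ring return? The two sides are separated by a reaction energy in electronic energy between the separate, relaxed molecules of the two sides at ωB97M-V/def2-TZVP//B3LYP-D3(BJ)/def2-SVP in the gas phase that comes to -70.2 kcal/mol. The climb itself comes out as a barrier of 7.1 kcal/mol in electronic energy above the separated molecules at ωB97M-V/def2-TZVP//B3LYP-D3(BJ)/def2-SVP in the gas phase. Set against that figure, the blind forecast of 13.0 kcal/mol for the barrier in electronic energy above the separated molecules at ωB97M-V/def2-TZVP//B3LYP-D3(BJ)/def2-SVP in the gas phase came out 5.9 kcal/mol too high.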